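`Fc1cccc([N:4]=[N+:5]=[N-:3])c1.C[CH:7]=[CH2:2]`

The ring in which the bonds change has five atoms: N3, N5 and N4 of the azide, with C2 and C7 of the alkene. The reaction as drawn is `Fc1cccc([N:4]=[N+:5]=[N-:3])c1.C[CH:7]=[CH2:2]>>C[C@H:7]1[N:3]=[N:5][N:4](c2cccc(F)c2)[CH2:2]1`. The step drawn here, read from left to right, is a 1,3-dipolar cycloaddition of an azide to an alkene.

The azide is a chain of three nitrogens, N4, N5 and N3 in that sequence, with a positive formal charge on the central N5 and a negative one on the terminal N3. N4 is bonded to a benzene ring that bears a fluorine atom meta to the azide. The alkene is a chain of three carbons: C2 is its methylene end, and C7 carries the methyl group. Two bonds form, N4-C2 and N3-C7, so the pairing joins the aryl-bearing nitrogen to the methylene end and the terminal nitrogen to the methyl-bearing carbon. N4-N5 drops to a single bond, and C2-C7 drops to a single bond. In the product N4, N5, N3, C7 and C2 make up a five-membered ring with a double bond between N3 and N5, C7 is a stereocentre carrying one hydrogen and the methyl group, and the formal charges are gone.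

Numbers need a footing. Throughout, energies are given in electronic energy at B3LYP-D3(BJ)/def2-SVP in the gas phase and a barrier is counted from the complex of the two partners, unless something else is named. Likewise, bond orders are Wiberg bond orders in the IAO basis and charges are IAO charges. With N4, C2, N3 and C7 in view, 25% of the way along the stretch of the path in which the bonds change, the electronic energy at B3LYP-D3(BJ)/def2-SVP in the gas phase lies 16.2 kcal/mol above the complex of the two partners; N4-C2 measures 2.35 Å (bond order 0.15), N3-C7 measures 2.36 Å (0.16).

Where does the transition state lie? The transition state comes at 44% of the stretch of the path in which the bonds change.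

How high does it stand? The calculation gives a barrier of 19.1 kcal/mol in electronic energy above the complex of the two partners at B3LYP-D3(BJ)/def2-SVP in the gas phase. Beside it stands a barrier of 23.9 kcal/mol in electronic energy above the complex of the two partners at ωB97M-V/def2-TZVP//B3LYP-D3(BJ)/def2-SVP in the gas phase.

How far have the two forming bonds come at that point? At the transition state the two forming bonds stand, on average, at 35% of their change in bond order; under 40% counts as early and over 60% as late, so it is early; the per cent of the stretch measures something else, the place on the way. Along the path the bonds change in one stage.

Beyond the transition state, how long are N4-C2 and N3-C7, and what bond order do they carry? 99% of the way along the stretch of the path in which the bonds change, the electronic energy at B3LYP-D3(BJ)/def2-SVP in the gas phase lies 13.5 kcal/mol below the complex of the two partners; N4-C2 measures 1.60 Å (bond order 0.90), N3-C7 measures 1.54 Å (0.94). The path goes on beyond the point at 99% of that stretch: the energy there is still 10.7 kcal/mol above the minimum at the product end of the path. The step has a -24.2 kcal/mol reaction energy in electronic energy between the minima at the two ends of the path at B3LYP-D3(BJ)/def2-SVP in the gas phase.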